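In this reaction, `C[Si](C)(C)C[N+:3]([BH-:7](C)C)=[CH2:2]>>C[Si](C)(C)C[N:3]([B:7](C)C)[CH3:2]`, H7-C2 forms and B7-H7 breaks. The step drawn here, read from left to right, is a hydride shift from boron to carbon in the Lewis adduct of a borane and an imine. The step starts from the Lewis adduct of the borane and the imine, and the B-N bond stays; the saddle point and the path are computed here for that adduct alone, in the gas phase. On the left stands a single molecule with two formal charges, plus on N3 and minus on B7. N3 has three partners: C2 by a double bond, B7 by a single bond, and the methylene carbon of a trimethylsilylmethyl group. That methylene carbon links N3 to a silicon atom bearing three methyl groups. C2 is a methylene end, with two hydrogens and N3 as its neighbours. B7 has four partners: N3, two methyl groups and H7. On the right stands a single neutral molecule. C2 becomes a methyl group on N3, with H7 and its two earlier hydrogens. B7 has three partners, N3 and two methyl groups, with no formal charge. C2-N3 drops to a single bond, and N3 has three single bonds and no formal charge. One set of geometries, optimised at B3LYP-D3(BJ)/def2-SVP, serves both levels; electronic energies in the gas phase are used throughout; a reaction energy is the difference between the reactant and the product, each at its lowest located minimum. The reaction energy of this step is -31.8 kcal/mol at B3LYP-D3(BJ)/def2-SVP, -30.4 kcal/mol at B3LYP-D3(BJ)/def2-TZVP, a shift of +1.4 kcal/mol. Among the 90 steps counted for this class, the same change of level shifts the reaction energy by +1.3 kcal/mol in the median, by +0.9 kcal/mol to +1.6 kcal/mol in eight of ten; among those counted, this step lies inside that span. Given a further step of the class, the estimate of the reaction energy at B3LYP-D3(BJ)/def2-TZVP is the value at B3LYP-D3(BJ)/def2-SVP plus 1.3 kcal/mol, with a margin of 0.4 kcal/mol, as far as that span reaches from the median; such a margin covers the move from one level to the other and says nothing of the error left at the second. This step by the rule: -31.8 kcal/mol plus 1.3 kcal/mol comes to -30.5 kcal/mol, against -30.4 kcal/mol at B3LYP-D3(BJ)/def2-TZVP; the two values lie 0.1 kcal/mol apart, inside the margin.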